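The reactants are `[O:5]=[CH2:1]` and `CC(O)[CH:9](N)[OH:3]`. In the second molecule C9 carries four different neighbours: the hydrogen H9, an amino group, the hydroxyl oxygen O3 with its hydrogen H3, and a carbon that itself bears a hydroxyl and a methyl group. The other reactant offers only a carbonyl group, C1 double-bonded to O5, with two hydrogens on C1. The products are `[OH:5][CH3:1]` and `CC(O)[C:9](N)=[O:3]`. Setting the two sides next to each other, two hydrogens change owner. C1-H9 forms and C9-H9 breaks. O5-H3 forms and O3-H3 breaks. C9-O3 rises to a double bond, which turns C9 into the carbon of an amide, and C1-O5 drops to a single bond. The atoms C1, H9, C9, O3, H3 and O5 close a ring of six atoms at the transition state. Several questions are open. How long are the four bonds to hydrogen at the saddle point? Does H9 stand nearer to C9 or to C1? How far has each oxygen-bound contact of H3 changed? Bond orders (Wiberg, IAO basis) and IAO charges are ours, at B3LYP-D3(BJ)/def2-SVP on the geometries of the RGD1 data set. The saddle point and the energies are that set's own: electronic energies at B3LYP-D3/TZVP in the gas phase, each side as the set optimised it, each molecule on its own. The set assigned the saddle point to this reaction with a trained classifier, and it reports no path followed from it at a DFT level. The optimised saddle point shows 1.36 Å for C1-H9 and 1.32 Å for O5-H3 and 1.34 Å for C9-H9 and 1.10 Å for O3-H3 at the transition state. For the hydrogen held between the two carbons, at the transition state, C9-H9 and C1-H9 are about equally far along; in shares, C9-H9 has made 49% of its change in bond order at the transition state, and C1-H9 has made 48% of its change in bond order. For the hydrogen held between the two oxygens, O3-H3 has made 37% of its change in bond order, and O5-H3 has made 37% of its change in bond order. The bond orders of the two skeleton bonds answer how much the carbonyl groups have changed: the calculation finds a C9-O3 bond order of 1.18 and a C1-O5 bond order of 1.38. Where does the saddle point stand between the two sides? Computed over the ring, on average the four forming and breaking bonds stand at 43% of their change in bond order, and this is a central transition state. How high is the climb? The two reactants meet a barrier of 15.1 kcal/mol above the separate reactants. Comparing the two sides gives a reaction energy that comes to -23.2 kcal/mol. The way back from methanol and the amide faces a 38.3 kcal/mol reverse barrier above the separate products.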